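Which bonds have to change in `N#CC[C:2](=[CH2:1])[N-:3][N+:5]#[C:4]c1ccccc1>>N#CC[C:2]1=[N:3][N:5]=[C:4](c2ccccc2)[CH2:1]1`, and how high is the barrier of that step?

Start with the list of bonds. One new bond has to be made, C4-C1, and no bond is broken outright. The three other bonds that change are N3-C2, C4-N5 and C2-C1, and each of them keeps its two atoms joined.

The step drawn here, read from left to right, is a 1,5-electrocyclisation of an N-vinyl nitrile imine.

Now take the reactant along its open chain. C1 is a methylene end, bearing two hydrogens and joined by a double bond to C2. C2 carries a cyanomethyl group, and its remaining bond is a single bond to N3. N3 bears the formal negative charge and is joined by single bonds to C2 and to N5. N5 bears the formal positive charge and is tied by a triple bond to C4. C4 carries the phenyl ring. The two ends of the chain are therefore C1 and C4, with C2, N3 and N5 linking them.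

In the step, C4-C1 forms and joins those two ends. C2-C1 drops to a single bond. N3-C2 rises to a double bond. C4-N5 is a triple bond in the reactant and a double bond in the product. The two nitrogen atoms stay joined by a single bond in both drawings, and the cyano group and the phenyl ring stand unchanged on both sides.

What is new in the product is a five-membered ring: C1 is now a ring methylene between C2 and C4, the ring holds two carbon-nitrogen double bonds, and neither nitrogen bears a formal charge.

Counted from the reactant at its lowest located minimum; in this class one molecule passes through the saddle point; all at B3LYP-D3(BJ)/def2-SVP, geometries and harmonic frequencies too, as an ideal gas at 298.15 K and 1 atm. From electronic to Gibbs free energy a barrier adds three changes: zero-point energy, thermal enthalpy, and entropy times minus the temperature. The barrier goes from 18.2 kcal/mol in electronic energy to 18.7 kcal/mol in free energy: by +0.5 kcal/mol. By itself the entropy term is +1.8 kcal/mol: on one molecule's way to the saddle point, translation and nearly all rotation stay as they were. In the 99 reactions counted for this class the median correction is +0.7 kcal/mol, four in five from -0.1 kcal/mol to +1.2 kcal/mol; here it lies inside that range. What to try on a further reaction of the class: add 0.7 kcal/mol, allow a margin of 0.8 kcal/mol; at least four cases in five stayed inside that. For this reaction the sum is 18.9 kcal/mol, the computed barrier 18.7 kcal/mol: a gap of 0.2 kcal/mol, inside the margin.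

How often such an estimate holds was counted on some computed cases of the class; for further cases it may hold less often.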